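Which bonds have to be made and broken in `[N-:7]=[N+:6]=[O:1].CC(=O)[C:3]#[C:2][Si](C)(C)C>>CC(=O)[c:3]1[o:1][n:6][n:7][c:2]1[Si](C)(C)C`? As drawn, from left to right, this step is a 1,3-dipolar cycloaddition of nitrous oxide to an alkyne. You make two new bonds: O1-C3 forms at one end of the nitrous oxide and N7-C2 forms at the other. What does each molecule bring? On the left you have nitrous oxide, a chain of three atoms, N7, N6 and O1, drawn with two double bonds, a negative charge on N7 and a positive charge on N6. Beside it stands an alkyne, whose triple bond joins C3 to C2. What sits on those two carbons? C3 carries an acetyl group, bonded through its carbonyl carbon, and C2 carries a trimethylsilyl group, bonded through silicon. On the right you have one molecule, a neutral five-membered ring running O1, N6, N7, C2, C3 and back to O1. Which bond is broken, then? As drawn, none: each atom keeps its partners. The triple bond between the two alkyne carbons is gone, and so are the two double bonds of the chain; all three are now drawn as ring bonds. On that ring, the acetyl group stands beside O1 and the trimethylsilyl group beside N7. By reaction energy is meant the difference between the separate, relaxed molecules of the two sides; all energies are electronic energies in the gas phase; both levels are run on one set of geometries, from B3LYP-D3(BJ)/def2-SVP. For this step the calculation gives a reaction energy of -35.5 kcal/mol at B3LYP/def2-SVP and of -42.2 kcal/mol at B3LYP-D3(BJ)/def2-SVP, a shift of -6.7 kcal/mol. Over 56 counted steps of this class, the median shift is -5.3 kcal/mol and eight of ten fall between -6.6 kcal/mol and -4.1 kcal/mol; among those counted, this step lies under that span. On a further step of the class, its reaction energy at B3LYP/def2-SVP less 5.3 kcal/mol stands for the one at B3LYP-D3(BJ)/def2-SVP, give or take 1.3 kcal/mol, as far as that span reaches from the median; that margin is on the change of level alone. For this step the rule yields -35.5 kcal/mol less 5.3 kcal/mol, that is -40.8 kcal/mol; at B3LYP-D3(BJ)/def2-SVP the calculation gives -42.2 kcal/mol; the two values lie 1.4 kcal/mol apart, outside the margin.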